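Which bonds have to be made and broken in `CC(=O)[C:9]#[N+:8][O-:1].CN(C)C(=O)[C:2]#[CH:5]>>CC(=O)[c:9]1[n:8][o:1][c:2](C(=O)N(C)C)[cH:5]1`?

Two bonds have to be made, C9-C5 and O1-C2, and no bond in the drawn reactants breaks outright. As drawn, from left to right, this step is a 1,3-dipolar cycloaddition of a nitrile oxide to an alkyne.

Let us take the two molecules one at a time. The nitrile oxide is `CC(=O)[C:9]#[N+:8][O-:1]`. Read it from the acetyl end: a methyl group and a carbonyl group lead to C9, C9 is joined to N8 by a triple bond, and N8 is joined to O1 by a single bond. N8 carries a formal positive charge and O1 a formal negative charge. C9 and O1 are the two ends of the chain of three atoms C9, N8, O1, so these two ends are the atoms that take up the new bonds.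

The alkyne is `[CH:5]#[C:2]C(=O)N(C)C`. Its triple bond joins C5 and C2. C5 is the terminal carbon and bears one hydrogen. C2 bears the carbonyl carbon of the dimethylamide group, whose nitrogen carries two methyl groups.

Now pair the ends as the reaction is drawn. The new bond C9-C5 joins the carbon with the acetyl group to the carbon with the hydrogen. The new bond O1-C2 joins the oxygen to the carbon with the dimethylamide group. C9, N8, O1, C2 and C5 are the reacting atoms, and at the saddle point they form a ring of five atoms.

The product `CC(=O)[c:9]1[cH:5][c:2](C(=O)N(C)C)[o:1][n:8]1` has one new five-membered ring, closed by C9-C5 and O1-C2, and the formal charges on N8 and O1 are gone. C9-N8 and C5-C2, triple bonds in the reactants, are now bonds of that ring. C9 bears the acetyl group, C2 the dimethylamide group and C5 its hydrogen, while N8 and O1 bear nothing beyond their ring bonds.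

Both barriers count from the separated molecules, at B3LYP-D3(BJ)/def2-SVP, with geometries and harmonic frequencies of that level, as ideal gases at 298.15 K and 1 atm each; in this class two molecules meet at the saddle point. From electronic to Gibbs free energy a barrier adds three changes: zero-point energy, thermal enthalpy, and entropy times minus the temperature. This reaction's barrier: 3.2 kcal/mol in electronic energy, 16.1 kcal/mol in free energy; the correction is +12.9 kcal/mol. The entropy term alone comes to +12.7 kcal/mol: at the saddle point two molecules move as one unit, and free motion has turned into vibration. 118 reactions counted for the class: a median correction of +13.4 kcal/mol, four in five between +11.8 kcal/mol and +15.2 kcal/mol; here it lies inside that range. What to try on a further reaction of the class: add 13.4 kcal/mol, allow a margin of 1.8 kcal/mol; at least four cases in five stayed inside that. Here: 16.6 kcal/mol by the sum, 16.1 kcal/mol by the calculation: 0.5 kcal/mol apart, inside the margin.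

How often such an estimate holds was counted on some computed cases of the class; for further cases it may hold less often.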